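Bonds to make and rework in `CC(=O)[C:2]#[N+:5][O-:8].CC(=O)[C:9](C)=[CH2:6]>>CC(=O)[C:2]1=[N:5][O:8][CH2:6][C@:9]1(C)C(C)=O`: C2-C9 and O8-C6 form, C2-N5 drops to a double bond, and C9-C6 drops to a single bond. No bond breaks outright as drawn.

Left partner: C2 carries an acetyl group and is triple-bonded to N5. N5 bears a formal plus charge and is singly bonded to O8, which bears a formal minus charge. So this is a nitrile oxide, neutral overall, with C2 and O8 as the two ends of a chain of three atoms.

Right partner: an enone. C9 carries a methyl group and an acetyl group and is double-bonded to C6, a methylene end with nothing else on it.

Three atoms from one partner and two from the other, so a five-membered ring closes. Which end meets which? As drawn, O8 joins the methylene carbon C6, and C2 joins the substituted carbon C9.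

The product ring runs C2, N5, O8, C6, C9 and back to C2. C2-N5 is the double bond of that ring, and N5 and O8 carry no formal charge. C6 is a ring methylene attached to O8. C9 is now a quaternary carbon bonded to C2, C6, the methyl carbon and the acetyl carbon, and it is a stereocentre, drawn as one configuration. The two acetyl groups stand on neighbouring ring carbons, C2 and C9, and their carbonyl groups are drawn unchanged.

How high is the barrier for this one step?

Each number in a solvent rests on single points at the gas-phase geometries, in electronic energy at B3LYP-D3(BJ)/def2-SVP, and is set against the gas phase; the barrier is counted from the complex of the two partners; up to 0.5 kcal/mol counts as about the same.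

At the saddle point the reacting atoms form a ring of five atoms: C2, C9, C6, O8 and N5.

The calculation finds a barrier of 15.3 kcal/mol in the gas phase.

Both acetyl groups and the methyl group on C9 stand outside that ring of reacting atoms.

With the conductor-like model, acetonitrile lowers the barrier by 1.1 kcal/mol; toluene lowers it by 0.6 kcal/mol.

With SMD, acetonitrile lowers the barrier by 1.1 kcal/mol; toluene lowers it by 0.3 kcal/mol: the second counts as about the same as in the gas phase.

For each solvent the two continuum models, the conductor-like one and SMD, give barriers within 0.5 kcal/mol of each other.

The charges are IAO charges.

The labelled atoms are C2, N5 and O8 of the nitrile oxide and C9 and C6 of the enone; at them C2-C9 and O8-C6 form, C2-N5 drops to a double bond and C9-C6 drops to a single bond.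

The labelled atoms bear 0.24 e less charge, whatever its sign, at the transition state than at the reactant end of the path.

Take 100 steps computed alike whose labelled atoms bear over 0.10 e less charge, signs aside, at the transition state: acetonitrile in the conductor-like model lowers the barrier in 31 of them, leaves it about the same in 35 and raises it in 34; this step is among the 31 with the lower barrier; in SMD acetonitrile lowers this step's barrier.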